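`CC(=O)[CH:1]=[N+:2]=[N-:9].c1coc(C[C:5]#[CH:3])n1`

At the saddle point the reacting atoms form a ring of five atoms, C1, N2, N9, C3 and C5, in the step `CC(=O)[CH:1]=[N+:2]=[N-:9].c1coc(C[C:5]#[CH:3])n1>>CC(=O)[C@H:1]1[N:2]=[N:9][CH:3]=[C:5]1Cc1ncco1`. As drawn, from left to right, this step is a 1,3-dipolar cycloaddition of a diazo compound to an alkyne. C1 carries a hydrogen and an acetyl group and is bonded to N2, which is bonded to the terminal nitrogen N9. A triple bond joins C5 and C3: C3 bears a hydrogen, and C5 bears a methylene group linked to an oxazole ring. Two bonds form, C1-C5 and N9-C3. C1-N2 drops to a single bond, and C5-C3 drops to a double bond. The saddle point and the minima on both sides were optimised at B3LYP-D3(BJ)/def2-SVP, and each other level is a single point on those geometries. How high is the barrier at that level, and how far does the number differ at each of the others? Throughout, the level here is B3LYP-D3(BJ)/def2-SVP in the gas phase and the kind of energy electronic energy, save where another is named; a barrier is measured from the separated molecules.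

The shifts come first, one functional after another. With B3LYP-D3(BJ)/def2-SVP as the reference, B3LYP/def2-SVP//B3LYP-D3(BJ)/def2-SVP gives a barrier, counted from the separated molecules, that is 8.5 kcal/mol higher, in electronic energy in the gas phase. Two levels then share a functional and differ in basis set. With B3LYP-D3(BJ)/def2-SVP as the reference, M06-2X/6-31G(d)//B3LYP-D3(BJ)/def2-SVP gives a barrier, counted from the separated molecules, that is 3.0 kcal/mol higher, in electronic energy in the gas phase. With B3LYP-D3(BJ)/def2-SVP as the reference, M06-2X/6-311+G(d,p)//B3LYP-D3(BJ)/def2-SVP gives a barrier, counted from the separated molecules, that is 5.2 kcal/mol higher, in electronic energy in the gas phase. Two levels with other functionals remain, each on its own basis set. With B3LYP-D3(BJ)/def2-SVP as the reference, ωB97X-D/def2-SVP//B3LYP-D3(BJ)/def2-SVP gives a barrier, counted from the separated molecules, that is 3.5 kcal/mol higher, in electronic energy in the gas phase. With B3LYP-D3(BJ)/def2-SVP as the reference, ωB97M-V/def2-TZVP//B3LYP-D3(BJ)/def2-SVP gives a barrier, counted from the separated molecules, that is 5.6 kcal/mol higher, in electronic energy in the gas phase.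

What are the barriers themselves, taken in the same order of levels? The reference is a barrier in electronic energy above the separated molecules at B3LYP-D3(BJ)/def2-SVP in the gas phase that comes to 11.3 kcal/mol. Next comes a barrier in electronic energy above the separated molecules at B3LYP/def2-SVP//B3LYP-D3(BJ)/def2-SVP in the gas phase that comes to 19.8 kcal/mol. The pair that shares a functional has a barrier in electronic energy above the separated molecules at M06-2X/6-31G(d)//B3LYP-D3(BJ)/def2-SVP in the gas phase that comes to 14.3 kcal/mol, and beside it stands a barrier in electronic energy above the separated molecules at M06-2X/6-311+G(d,p)//B3LYP-D3(BJ)/def2-SVP in the gas phase that comes to 16.5 kcal/mol. Last come a barrier in electronic energy above the separated molecules at ωB97X-D/def2-SVP//B3LYP-D3(BJ)/def2-SVP in the gas phase that comes to 14.8 kcal/mol and a barrier in electronic energy above the separated molecules at ωB97M-V/def2-TZVP//B3LYP-D3(BJ)/def2-SVP in the gas phase that comes to 16.9 kcal/mol.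

Each level also assigns an energy to the whole step, and the order of levels stays the same. The reference is a reaction energy in electronic energy between the separate, relaxed molecules of the two sides at B3LYP-D3(BJ)/def2-SVP in the gas phase that comes to -51.7 kcal/mol. Next comes a reaction energy in electronic energy between the separate, relaxed molecules of the two sides at B3LYP/def2-SVP//B3LYP-D3(BJ)/def2-SVP in the gas phase that comes to -44.1 kcal/mol. The pair that shares a functional has a reaction energy in electronic energy between the separate, relaxed molecules of the two sides at M06-2X/6-31G(d)//B3LYP-D3(BJ)/def2-SVP in the gas phase that comes to -56.0 kcal/mol, and beside it stands a reaction energy in electronic energy between the separate, relaxed molecules of the two sides at M06-2X/6-311+G(d,p)//B3LYP-D3(BJ)/def2-SVP in the gas phase that comes to -50.2 kcal/mol. Last come a reaction energy in electronic energy between the separate, relaxed molecules of the two sides at ωB97X-D/def2-SVP//B3LYP-D3(BJ)/def2-SVP in the gas phase that comes to -58.0 kcal/mol and a reaction energy in electronic energy between the separate, relaxed molecules of the two sides at ωB97M-V/def2-TZVP//B3LYP-D3(BJ)/def2-SVP in the gas phase that comes to -52.6 kcal/mol.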